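What molecules stand on the two sides of the step `C[S@@:2](=[O:7])[S:4][CH:9](CC#N)CC#N>>C[S:2][OH:7].N#CC[C:9](CC#N)=[S:4]`, and which bonds between the named atoms differ? C9 carries the hydrogen H9, the sulfur S4 and two methylene groups, each of which ends in a cyano group. S4 links C9 to S2, and S2 bears a methyl group and the oxygen O7, drawn with a double bond; S2 is marked as a stereocentre. As drawn, from left to right, this step is a syn elimination of a thiosulfinate over five centres, giving a thiocarbonyl compound and a sulfenic acid. The left side is one molecule, and the right side is two. The sulfenic acid has the methyl group and O7 on S2, and the former H9 on O7. S2 carries no stereo mark there. The thiocarbonyl compound has S4 on C9, with a cyano-bearing methylene group on each side of C9, and is symmetric as drawn. New on the product side is H9-O7. Gone are H9-C9 and S4-S2. C9-S4 rises to a double bond, and S2-O7 drops to a single bond. H9 passes from C9 to O7. The transition state has a ring of five atoms: H9, C9, S4, S2 and O7. A reaction energy is the difference between the separate, relaxed molecules of the two sides; electronic energies in the gas phase are used throughout; the two levels differ in how the energy is computed, not in the structures: the geometries are those of B3LYP-D3(BJ)/def2-SVP. From M06-2X/def2-TZVP to ωB97M-V/def2-TZVP this step's reaction energy goes from 20.1 kcal/mol to 21.9 kcal/mol; the shift is +1.8 kcal/mol. Within the class, over 83 counted steps, the same change of level shifts the reaction energy by +1.5 kcal/mol in the median, by +0.9 kcal/mol to +2.0 kcal/mol in eight of ten; this step, one of those counted, lies inside that span. With a further step of this class in hand, add 1.5 kcal/mol to its reaction energy at M06-2X/def2-TZVP to estimate the one at ωB97M-V/def2-TZVP, with a margin of 0.6 kcal/mol, as far as that span reaches from the median; the margin is on the shift between the two levels alone, not on how accurate either level is. For this step the rule yields 20.1 kcal/mol plus 1.5 kcal/mol, that is 21.6 kcal/mol; at ωB97M-V/def2-TZVP the calculation gives 21.9 kcal/mol, 0.3 kcal/mol away, inside the margin.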